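I begin with the drawing: `C1(=C2C(=COC(=C2)/C=C/C(=C/[C@H](CC)C)C)[C@@H](O)[C@:8]([CH3:3])(C1=O)[O:4][C:9](=[O:7])C)Cl>>C1OC(=CC2C=1[C@H]([C:8](=[CH2:3])C(=O)C=2Cl)O)/C=C/C(C)=C/[C@H](CC)C.C[C:9]([OH:7])=[O:4]`. The reaction is a loss of acetic acid from an acetate.

The forecaster reasoned from the centre that loses the acetate. It reasoned that cleavage of C8-O4 should outrun the hydrogen transfer. It expected C8 to carry positive charge at the saddle point. It judged C8 to be a tertiary centre that would stabilise such charge well. The forecaster argued that the neighbours would spoil this. It thought the ring ketone next to C8 would disfavour cationic character. It thought the carbinol carbon with its hydroxyl group would disfavour that character too. It concluded that much of the tertiary advantage should be lost. It expected some help from conjugation of the new exocyclic double bond with the ketone. It assumed the methyl hydrogens would be freely accessible. It expected a barrier a little above that of a plain tertiary centre.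

The forecaster then pictured the geometry. It expected C8-O4 to be strongly stretched at the transition state. It reasoned that the ketone would discourage charge separation. It concluded that the stretch should stop somewhat short of a highly ionic case. It expected C3-H3 to be roughly mid-transfer.

I set that reasoning aside and go back to the drawing. In the reactant C8 carries the methyl carbon C3, the acetate oxygen O4, the ketone carbon and the carbinol carbon. C8-O4 breaks. C3-H3 breaks. O7-H3 forms. In the product C8-C3 rises to a double bond. In acetic acid O4-C9 becomes double and C9-O7 drops to a single bond. So the former H3 sits on O7 in the acetic acid.

Now the energy. Both energies and geometries were produced by the neural network potential OrbMol v2. The potential approximates ωB97M-V/def2-TZVPD. The electronic energies were corrected by a small network taught on like steps at the potential's target DFT level. Barriers start from the starting minimum, in gas-phase electronic energy. I commit to one number for the climb. I find a barrier that comes to 47.6 kcal/mol. The blind forecast of 45.0 kcal/mol for the barrier ended up 2.6 kcal/mol too low. The step also carries an 8.6 kcal/mol reaction energy between the path's two minima, the products lying together as one complex. The barrier is that of a single initial conformer.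

Now the bonds. The bond orders are Wiberg's, by GFN2-xTB. The saddle point shows O7-H3 with a bond order of 0.28 at the saddle, C3-H3 with a bond order of 0.52 and C8-O4 with a bond order of 0.24. Around C9 I find C9-O7 with a bond order of 1.45 and O4-C9 with a bond order of 1.44. I also find C8-C3 with a bond order of 1.37.

Now the distances, one bond at a time. For the new partner of the hydrogen I note O7-H3 at 1.40 Å at the saddle and an O7-H3 distance of 0.98 Å at the path's product end.

The carbon-oxygen bond comes next. The computation shows C8-O4 measuring 1.47 Å at the reactant end and a C8-O4 distance of 2.12 Å at the saddle. The forecast of 2.20 Å for C8-O4 proved 0.08 Å too long.

The carbon-hydrogen bond remains. Here I see a C3-H3 distance of 1.09 Å at the start of the path and a C3-H3 distance of 1.25 Å at the saddle. The guess of 1.30 Å for C3-H3 lay 0.05 Å too long. Zero-point energy is missing from the electronic energies, and a hydrogen moves in this step. A hydrogen bond that is not drawn joins a hydroxyl hydrogen to O7 at the start. A hydrogen bond that is not drawn joins a hydroxyl hydrogen to O4 at the transition state and at the end.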